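`Br[c:6]1[cH:3][cH:8]o[cH:9]1.C/[CH:7]=[CH:2]/[N+](=O)[O-]>>C[C@H:7]1[C@H:9]2O[C@H:8]([CH:3]=[C:6]2Br)[C@@H:2]1[N+](=O)[O-]`

`CO[c:6]1[cH:3][cH:8]o[cH:9]1.C/[CH:7]=[CH:2]/[N+](=O)[O-]>>CO[C:6]1=[CH:3][C@@H:8]2O[C@H:9]1[C@@H:7](C)[C@@H:2]2[N+](=O)[O-]`

Read from left to right, both reactions drawn here are of one class: each is a Diels-Alder reaction.

What stays the same in both is the alkene, nitropropene, with a methyl group on C7 and a nitro group on C2, and the furan ring, five atoms in all: the oxygen, C8, C3, C6 and C9. The oxygen is bonded to C8 and to C9, the two ring carbons that take part in new bonds. The same two bonds form in both reactions: C8-C2 and C9-C7. So the carbon bearing the nitro group ends up on C8, and the carbon bearing the methyl group on C9. No bond breaks as drawn. C2-C7 drops to a single bond, as do C8-C3 and C6-C9, and C3-C6 rises to a double bond. The bromo member carries a bromine atom on C6, the methoxy member a methoxy group there, and that is the one change between them. C6 itself forms no new bond; it stands next to C9, which does. The product in each case is a six-membered carbon ring, C8, C3, C6, C9, C7 and C2, with the oxygen as a bridge between C8 and C9. Its one double bond in the ring is C3-C6, and the bromine atom or the methoxy group stays on C6.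

All barriers here are electronic energies in the gas phase; no lower barrier is named where the two lie within 1.0 kcal/mol; the zero of both barriers is the separated molecules; no structure is optimised anew for either level: the geometries are those of B3LYP-D3(BJ)/def2-SVP.

The bromo member comes to a barrier of 16.8 kcal/mol at M06-2X/def2-TZVP, the methoxy member to one of 10.1 kcal/mol; the methoxy member's is the lower by 6.7 kcal/mol.

The barriers at ωB97M-V/def2-TZVP are 16.9 kcal/mol for the bromo member and 10.4 kcal/mol for the methoxy member: the methoxy member has the lower barrier, by 6.5 kcal/mol.

With the change of level the bromo member's barrier moves by +0.1 kcal/mol and the methoxy member's by +0.3 kcal/mol; the gap, the methoxy member's barrier less the bromo member's, goes from -6.7 kcal/mol to -6.5 kcal/mol: a move of 0.2 kcal/mol.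

Across 3,577 counted pairs of 3,821 reactions in this class, the sizes of the moves have these medians: 0.8 kcal/mol for a barrier, 0.2 kcal/mol for a gap; for eight of ten gaps the move is 0.3 kcal/mol or less; the order that is called at M06-2X/def2-TZVP, in 1,957 pairs, stands at ωB97M-V/def2-TZVP in 1,832, is turned round in none and is too close to call in 125; the count takes in this pair too.

Where a further pair of the class comes in, what the gap is at M06-2X/def2-TZVP serves as the estimate at ωB97M-V/def2-TZVP, and eight of ten stay within 0.3 kcal/mol of that; a barrier by itself moves by 0.8 kcal/mol in the median, at least twice as far as a gap (0.2 kcal/mol); none of these numbers says how accurate either level is.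

Worked on this pair: a move of 0.2 kcal/mol, within the allowance of 0.3 kcal/mol; the pair's order holds: the methoxy member has the lower barrier at M06-2X/def2-TZVP and at ωB97M-V/def2-TZVP.

How often such an estimate holds was counted on some computed cases of the class; for further cases it may hold less often.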